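I start with what is drawn. The reactant is `C[C:6](=O)/[N+:2]([O-:4])=[CH:9]\C`. N2 bears a formal positive charge and three neighbours: O4 with its negative charge, C9 through a double bond, and C6. C6 is the carbon of an acetyl group, so it carries a methyl group and a doubly bonded oxygen. C9 carries a methyl group and one hydrogen.

Now the product, `C[C:6](=O)[CH:9](C)[N:2]=[O:4]`. C6 sits on C9. N2 keeps C9 and O4 and has no formal charge. O4 has none either.

I list the changes. C9-C6 forms. C6-N2 breaks. C9-N2 drops to a single bond. N2-O4 rises to a double bond. So the acetyl group moves from nitrogen to the neighbouring carbon. The three atoms C6, N2 and C9 make the ring of the transition state, a ring of three atoms.

My questions. Where along the path does the transition state lie? How long are C9-C6 and C6-N2 there? How high is the barrier? Does the path pause anywhere? Where do the atoms stand at the product end of the stretch?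

I need conventions for what comes next. For the bonds, bond orders are Wiberg bond orders in the IAO basis and charges are IAO charges. For the energies, unless something else is named, an energy here is an electronic energy at B3LYP-D3(BJ)/def2-SVP in the gas phase, and a barrier is counted from the minimum at the reactant end of the path.

I take the shape of the path as the opening question. The calculation finds that the path runs in one stage. That leaves a single saddle point to locate.

I look at the migrating carbon C6 at the top, held between N2 and C9. The calculation finds that at 49% of the stretch of the path in which the bonds change the electronic energy at B3LYP-D3(BJ)/def2-SVP in the gas phase is 44.4 kcal/mol above the minimum at the reactant end of the path, with C9-C6 at 2.03 Å (bond order 0.37), C6-N2 at 1.80 Å (0.45). On position, judged by how far the bond changes have come, the transition state is central.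

I want the midpoint of each bond change too. The calculation finds that C6-N2 is half changed at 50% of the stretch of the path in which the bonds change, and C9-C6 is half changed at 57% of that stretch.

Now the height. The path's own top gives a barrier of 44.4 kcal/mol in electronic energy above the minimum at the reactant end of the path at B3LYP-D3(BJ)/def2-SVP in the gas phase. A single-point energy on the same geometries gives a barrier of 43.7 kcal/mol in electronic energy above the minimum at the reactant end of the path at ωB97M-V/def2-TZVP//B3LYP-D3(BJ)/def2-SVP in the gas phase.

I move on to the product end. What I look at there is whether C6 has settled on C9 and what remains of its link to N2. The calculation finds that at 99% of the stretch of the path in which the bonds change the electronic energy at B3LYP-D3(BJ)/def2-SVP in the gas phase is 15.9 kcal/mol above the minimum at the reactant end of the path, with C9-C6 at 1.60 Å (bond order 0.86), C6-N2 at 2.20 Å (0.04).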